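Start with what you can see on the reacting atoms in `[N-:4]=[N+:6]=[O:3].COc1ccccc1C[C:7]#[CH:8]>>COc1ccccc1C[c:7]1[n:4][n:6][o:3][cH:8]1`. On the left, N4 carries the negative formal charge, N6 the positive one, and O3 ends the chain. In the alkyne, C8 bears a hydrogen, while C7 bears a methylene that leads to a benzene ring with a methoxy group on the neighbouring ring carbon. What has to happen? Two bonds must form, O3-C8 and N4-C7, and they close a ring of five atoms.

The step drawn here, read from left to right, is a 1,3-dipolar cycloaddition of nitrous oxide to an alkyne.

How hard should this be? The forecaster reasoned that nitrous oxide was a very poor dipole. It reasoned that bending the dipole into a ring-like transition state would take a large distortion. The forecaster judged the alkyne unactivated. It reasoned that the methylene insulated the methoxyphenyl ring from the triple bond. And the energy of the step? The forecaster reasoned that one alkyne pi bond would give way to two new sigma bonds in a clearly downhill step. It thought the oxygen-nitrogen bond in the ring would be weak and the ring fragile, so the gain should stay limited.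

So how high is the climb? Here the level is ωB97M-V/def2-TZVP//B3LYP-D3(BJ)/def2-SVP in the gas phase, energies are told in electronic energy and a barrier is measured from the separated molecules, save where something else is named. The calculation gives a barrier of 27.9 kcal/mol above the separated molecules, in electronic energy at ωB97M-V/def2-TZVP//B3LYP-D3(BJ)/def2-SVP in the gas phase. The blind forecast of 27.0 kcal/mol for the barrier in electronic energy above the separated molecules at ωB97M-V/def2-TZVP//B3LYP-D3(BJ)/def2-SVP in the gas phase lies 0.9 kcal/mol under the calculated value and counts as a hit.

Now keep the saddle point and change the kind of energy. Next in line stands a barrier of 28.6 kcal/mol above the separated molecules, in electronic energy with zero-point energy at ωB97M-V/def2-TZVP//B3LYP-D3(BJ)/def2-SVP in the gas phase. The enthalpy of activation is the difference in enthalpy between the saddle point and the separated molecules. For this step you find a barrier of 28.0 kcal/mol above the separated molecules, in enthalpy at ωB97M-V/def2-TZVP//B3LYP-D3(BJ)/def2-SVP in the gas phase. The following stop brings a barrier of 38.8 kcal/mol above the separated molecules, in free energy (harmonic, 1 atm) at ωB97M-V/def2-TZVP//B3LYP-D3(BJ)/def2-SVP in the gas phase. Change the treatment of the low modes and you have a barrier of 39.6 kcal/mol above the separated molecules, in free energy (low modes after Grimme, 1 atm) at ωB97M-V/def2-TZVP//B3LYP-D3(BJ)/def2-SVP in the gas phase. Go back to the harmonic treatment, change the standard state, and you reach a barrier of 36.9 kcal/mol above the separated molecules, in free energy (harmonic, 1 M) at ωB97M-V/def2-TZVP//B3LYP-D3(BJ)/def2-SVP in the gas phase. Make both changes and you arrive at a barrier of 37.7 kcal/mol above the separated molecules, in free energy (low modes after Grimme, 1 M) at ωB97M-V/def2-TZVP//B3LYP-D3(BJ)/def2-SVP in the gas phase.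

What if you change the method and keep the geometries? One set of structures, the saddle point and the minima on both sides as optimised at B3LYP-D3(BJ)/def2-SVP, gives a barrier in electronic energy above the separated molecules in the gas phase of 22.6 kcal/mol at B3LYP-D3(BJ)/def2-SVP, 24.7 kcal/mol at B3LYP/6-31G(d), 25.6 kcal/mol at B3LYP-D3(BJ)/def2-TZVP, 28.3 kcal/mol at M06-2X/6-311+G(d,p) and 27.9 kcal/mol at ωB97M-V/def2-TZVP. Take each against the geometry's own level. First, from B3LYP-D3(BJ)/def2-SVP to B3LYP/6-31G(d)//B3LYP-D3(BJ)/def2-SVP the barrier, counted from the separated molecules, rises by 2.1 kcal/mol; both barriers are in electronic energy in the gas phase. Next, from B3LYP-D3(BJ)/def2-SVP to B3LYP-D3(BJ)/def2-TZVP//B3LYP-D3(BJ)/def2-SVP the barrier, counted from the separated molecules, rises by 3.0 kcal/mol; both barriers are in electronic energy in the gas phase. And for the third, from B3LYP-D3(BJ)/def2-SVP to M06-2X/6-311+G(d,p)//B3LYP-D3(BJ)/def2-SVP the barrier, counted from the separated molecules, rises by 5.7 kcal/mol; both barriers are in electronic energy in the gas phase.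

What about a surrounding medium? Take the first solvent: going from the gas phase to a conductor-like polarizable continuum model of acetonitrile at B3LYP-D3(BJ)/def2-SVP, in electronic energy, raises the barrier, counted from the separated molecules, by 2.2 kcal/mol. With its second model, going from the gas phase to the SMD (solvation model based on density) continuum model of acetonitrile at B3LYP-D3(BJ)/def2-SVP, in electronic energy, raises the barrier, counted from the separated molecules, by 1.1 kcal/mol. Now the other solvent: going from the gas phase to a conductor-like polarizable continuum model of toluene at B3LYP-D3(BJ)/def2-SVP, in electronic energy, raises the barrier, counted from the separated molecules, by 1.2 kcal/mol. And with the remaining model, going from the gas phase to the SMD (solvation model based on density) continuum model of toluene at B3LYP-D3(BJ)/def2-SVP, in electronic energy, moves the barrier, counted from the separated molecules, by 0.2 kcal/mol: the two values count as about the same.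

Where does the step lead? The path shows a reaction energy of -41.0 kcal/mol between the minima at the two ends of the path, in electronic energy at B3LYP-D3(BJ)/def2-SVP in the gas phase. The step has a reaction energy of -43.1 kcal/mol between the minima at the two ends of the path, in electronic energy at ωB97M-V/def2-TZVP//B3LYP-D3(BJ)/def2-SVP in the gas phase. You also get a reaction energy of -46.7 kcal/mol between the separate, relaxed molecules of the two sides, in electronic energy at ωB97M-V/def2-TZVP//B3LYP-D3(BJ)/def2-SVP in the gas phase. The blind forecast of -30.0 kcal/mol for the reaction energy in electronic energy between the separate, relaxed molecules of the two sides at ωB97M-V/def2-TZVP//B3LYP-D3(BJ)/def2-SVP in the gas phase lies 16.7 kcal/mol over the calculated value.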